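The bonds that change are read from the drawing of the step: `[CuH:1]<-1(<-[C:2]2N(c3c(C)cc(cc3C)C)CCN2c2c(cc(C)cc2C)C)<-[CH2:4]=[CH:5]1COc1c2CCN(C)CCc2c(Cl)cc1>>[Cu:1]([C@@H:5]([CH3:4])COc1c2c(CCN(C)CC2)c(cc1)Cl)<-[C:2]1N(c2c(C)cc(cc2C)C)CCN1c1c(C)cc(C)cc1C`. As drawn, C4-H1 forms, and Cu1-H1 and Cu1-C4 break. The step is the shift of a hydride from copper to the end carbon of a bound alkene. At the start Cu1 bears a dimesityl imidazolidinylidene carbene. Besides C2, the metal carries H1 as a terminal hydride and holds the alkene C4-C5 side-on. C4 is the methylene end of that alkene. C5 bears one hydrogen and an aryloxymethyl group. The benzene ring of that group carries a chlorine atom and is fused to a saturated ring containing a nitrogen with a methyl group. In the drawing of the end of the step, Cu1 is bonded to C2 and C5, and C4 has become a methyl group on C5. C5 is now a stereocentre, drawn with one defined configuration, and it also keeps its hydrogen and its aryloxymethyl group. The carbene stays on the metal throughout, and the aromatic part of the molecule is drawn unchanged.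

The energies and coordinates rest on OrbMol v2 (a neural network potential); OrbMol v2 imitates ωB97M-V/def2-TZVPD, and a small network trained at that level on like steps corrected energies and geometries alike. The drawing leaves several matters open. Which carbon of the alkene receives H1? The drawing fixed the direction of addition, the calculation did not find it, and the direction with Cu1 on C4 is not part of this account. Does the hydride reach the alkene ahead of every other group in the molecule? Whether the hydride would take another group of the molecule first was not examined. Which spin state do the points along the step carry? The complex was taken as a singlet throughout.

The shape is followed through the atoms that take part in the shift. Cu1-H1 runs from 1.56 Å in the starting form to 1.60 Å at the top of the barrier, and Cu1-C4 is 2.01 Å both in the starting form and at the top of the barrier. In the starting form C5-C4 is 1.39 Å, at the top of the barrier 1.45 Å, and at the top of the barrier C4-H1 measures 1.62 Å. Cu1-C2 is 1.90 Å at the top of the barrier. No bond lengths are given for the end, as too few were checked.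

The energies complete the walk along the step. Gas-phase electronic energy is meant, counted from the first minimum. The forward path crosses an activation barrier of 12.7 kcal/mol. A single initial conformer stands behind the barrier. Counted from the start, the final form is 19.7 kcal/mol lower, which leaves 32.4 kcal/mol for the reverse step. The electronic energies hold no zero-point energy, while a hydrogen moves in this step.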